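`Br[c:6]1[n:11][n:5][cH:2][n:4][n:10]1.C[C:1]#[CH:9]>>C[C:1]1=[CH:9][C@:6]2(Br)[N:11]=[N:5][C@H:2]1[N:4]=[N:10]2`

`CC(C)O[c:6]1[n:11][n:5][cH:2][n:4][n:10]1.C[C:1]#[CH:9]>>CC(C)O[C@@:6]12[N:11]=[N:5][C@@H:2]([N:4]=[N:10]1)[C:1](C)=[CH:9]2`

Read from left to right, both reactions drawn here are of one class: each is a Diels-Alder reaction of an azine with an alkyne.

The single change between the two structures is the group on C6: the bromo member carries a bromine atom there, the isopropoxy member an isopropoxy group bound through its oxygen. In each member the azine is a tetrazine, a six-membered ring that runs C6, N11, N5, C2, N4, N10, and C2 bears a hydrogen atom. The alkyne is propyne in both members: C1 bears the methyl group and C9 a hydrogen atom. Two bonds form, C6-C9 and C2-C1, and none breaks. The changed group stands directly on C6, an atom that gains a bond. C6-N10, C6-N11, N4-C2 and N5-C2 each drop to a single bond, while N10-N4 and N11-N5 each rise to a double bond. C9-C1 drops to a double bond. Each product is a bicyclic adduct with C6 and C2 as bridgeheads, linked by three bridges of two atoms each: N11-N5, N10-N4 and C9-C1, all three drawn double. The bromine atom or the isopropoxy group stays on bridgehead C6.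

No lower barrier is named where the two lie within 1.0 kcal/mol; the zero of both barriers is the separated molecules; the barriers are given at B3LYP-D3(BJ)/def2-SVP, in the gas phase, all of them; no structure is optimised anew for the other kind of energy: geometries and harmonic frequencies are those of B3LYP-D3(BJ)/def2-SVP; zero-point-corrected means that the zero-point energy of the harmonic vibrations is added to the electronic energy. In electronic energy the barrier is 13.5 kcal/mol for the bromo member and 16.4 kcal/mol for the isopropoxy member; the gap is 2.9 kcal/mol, and the lower barrier is the bromo member's. For the bromo member the barrier in the zero-point-corrected energy is 14.7 kcal/mol, for the isopropoxy member it is 17.5 kcal/mol, a gap of 2.8 kcal/mol with the bromo member as the lower. Going from electronic energy to the zero-point-corrected energy, the barrier of the bromo member moves by +1.2 kcal/mol, that of the isopropoxy member by +1.1 kcal/mol; with its sign, as the isopropoxy member's barrier less the bromo member's, the gap reads +2.9 kcal/mol and then +2.8 kcal/mol: a move of 0.1 kcal/mol. With 50 pairs of 50 reactions of this class counted, a barrier's move has a median size of 1.2 kcal/mol, a gap's move one of 0.1 kcal/mol, and eight of ten gaps move by no more than 0.3 kcal/mol; among the 22 pairs with a called gap in electronic energy the order is the same in the zero-point-corrected energy for 22, the other way round for none and too close to call for none; this pair is one of those counted. When a further pair of the class is taken up, the gap in the zero-point-corrected energy is usually found within 0.3 kcal/mol of the gap in electronic energy; against a gap's 0.1 kcal/mol, a barrier's own median move is 1.2 kcal/mol: twice as much or more; these numbers leave aside how near the harmonic treatment comes to the truth. This pair's own move of the gap, 0.1 kcal/mol, lies within the 0.3 kcal/mol that covers eight cases of ten; the order of the two holds, with the bromo member the lower in electronic energy as in the zero-point-corrected energy.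

How often such an estimate holds was counted on some computed cases of the class; for further cases it may hold less often.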